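`CO/[CH:2]=[CH:3]\[O:1][CH2:6]/[CH:7]=[CH:9]/C>>CO[C@H:2]([C@@H:9](C)[CH:7]=[CH2:6])[CH:3]=[O:1]`

`C/[CH:9]=[CH:7]/[CH2:6][O:1]/[CH:3]=[CH:2]\C(F)(F)F>>C[C@@H:9]([CH:7]=[CH2:6])[C@@H:2](C(F)(F)F)[CH:3]=[O:1]`

Read from left to right, both reactions drawn here are of one class: each is a Claisen-type [3,3]-sigmatropic rearrangement of an allyl vinyl or allyl aryl ether, sulfide or amine.

One group separates the two structures: the methoxy member carries a methoxy group on C2, where the trifluoromethyl member carries a trifluoromethyl group. Everything else in the two starting ethers is the same. Each is an open-chain ether whose oxygen, O1, holds two carbon arms. One arm is a vinyl unit, with C3 bonded to O1 and double-bonded to C2. The other is an allyl unit, running from the methylene carbon C6 to C7, which is double-bonded to C9, and C9 bears a methyl group. The bond changes are the same in both members. C2-C9 forms, joining the outer ends of the two arms, and O1-C6 breaks, cutting the ether apart. C3-O1 rises to a double bond. C6-C7 rises to a double bond. C2-C3 drops to a single bond. C7-C9 drops to a single bond. The changed group sits directly on an atom that gains a bond: C2 is one end of the new carbon-carbon bond. Both products are open-chain aldehydes, with C3 as the aldehyde carbon, C2 carrying the changed group, and C9 carrying the methyl group and a vinyl end made of C7 and C6.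

The barriers are told in electronic energy, all of them at B3LYP-D3(BJ)/def2-SVP; which barrier is the lower is said only for gaps over 1.0 kcal/mol; the zero of both barriers is the reactant at its lowest located minimum; the energies in both media rest on the geometries optimised in the gas phase.

In the gas phase one finds a barrier of 25.7 kcal/mol for the methoxy member and of 27.4 kcal/mol for the trifluoromethyl member: the methoxy member has the lower one, by 1.7 kcal/mol.

For the methoxy member the barrier in a conductor-like polarizable continuum model of acetonitrile is 24.3 kcal/mol, for the trifluoromethyl member it is 27.0 kcal/mol: the methoxy member has the lower one, by 2.7 kcal/mol.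

Set against the gas phase, the conductor-like model of acetonitrile moves the methoxy member's barrier by -1.4 kcal/mol and the trifluoromethyl member's by -0.4 kcal/mol; with its sign, as the trifluoromethyl member's barrier less the methoxy member's, the gap reads +1.7 kcal/mol and then +2.7 kcal/mol: a move of 1.0 kcal/mol.

Over 1,479 counted pairs, made of 1,517 reactions of this class, the same change of medium moves a barrier by 1.3 kcal/mol in the median and a pair's gap by 0.4 kcal/mol, sizes without sign; eight of ten gaps move by 1.0 kcal/mol or less; where the gap is called in the gas phase, in 855 pairs, the order holds in the conductor-like model of acetonitrile in 730, turns in 1 and is too close to call in 124; this pair is among those counted.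

Should a further pair of this class come up, the gap in the conductor-like model of acetonitrile is usually found within 1.0 kcal/mol of the gap in the gas phase; a single barrier is another matter: its median move, 1.3 kcal/mol, is at least twice the gap's, 0.4 kcal/mol; the 1.0 kcal/mol comes from the spread of the gaps' moves and holds nothing of the error of the continuum model.

With 1.0 kcal/mol, the move of this pair's gap lies within the 1.0 kcal/mol that eight of ten keep; the order of the two holds, with the methoxy member the lower in the gas phase as in the conductor-like model of acetonitrile.

How often such an estimate holds was counted on some computed cases of the class; for further cases it may hold less often.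

Each member's transition state is a boat; the chair paths are not compared here. On the same geometries the more reliable ωB97M-V/def2-TZVP gives gas-phase barriers of 33.8 kcal/mol for the methoxy member and 34.2 kcal/mol for the trifluoromethyl member. By those values the two barriers are too close to rank.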